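`C=CC[N:7]=[N+:4]=[N-:9].Fc1cccc([C:8]#[CH:6])c1>>C=CC[n:7]1[n:4][n:9][cH:6][c:8]1-c1cccc(F)c1`

`C[N:7]=[N+:4]=[N-:9].Fc1cccc([C:8]#[CH:6])c1>>C[n:7]1[n:4][n:9][cH:6][c:8]1-c1cccc(F)c1`

Each of the two reactions drawn here, read from left to right, is a 1,3-dipolar cycloaddition of an azide to an alkyne.

The allyl member and the methyl member share one alkyne and one reacting pattern. The alkyne has the triple bond C8-C6, with a hydrogen on the terminal carbon C6 and a benzene ring on C8; that ring bears a fluorine meta to the alkyne. Each azide is a chain of three nitrogens: N7 carries the organic group, N4 in the middle has a formal positive charge, and the terminal N9 has a formal negative charge. In both reactions two bonds form, N7-C8 and N9-C6, and these join the two molecules at both ends of each chain. The five atoms N7, N4, N9, C6 and C8 make up a new five-membered ring. Nothing is drawn as cleaved: N7-N4, N4-N9 and C8-C6 all stand as bonds of this ring, and the formal charges are gone from the drawing. The one group that is changed sits directly on N7, an atom that gains a bond. The allyl member has an allyl group there, joined through its methylene carbon; the methyl member has a methyl group. The carbon-carbon double bond of the allyl group lies outside the reacting atoms and is drawn unchanged in the product. Each product is a triazole with the varied group on N7, the fluorophenyl ring on the neighbouring C8, and a hydrogen on C6.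

Both members' barriers are counted from the separated molecules; a gap is called only where it is larger than 1.0 kcal/mol; the numbers compared are electronic energies in the gas phase; the geometries come from B3LYP-D3(BJ)/def2-SVP for both levels. The allyl member's barrier stands at 12.1 kcal/mol and the methyl member's at 13.3 kcal/mol at B3LYP-D3(BJ)/def2-SVP: the two lie 1.2 kcal/mol apart, and the allyl member has the lower barrier. At ωB97M-V/def2-TZVP, the allyl member has a barrier of 18.1 kcal/mol and the methyl member one of 18.8 kcal/mol; the gap, 0.7 kcal/mol, is too close to call. The allyl member's barrier moves by +6.0 kcal/mol from B3LYP-D3(BJ)/def2-SVP to ωB97M-V/def2-TZVP, the methyl member's by +5.5 kcal/mol; the gap between the two, counted as the methyl member's barrier less the allyl member's, changes from +1.2 kcal/mol to +0.7 kcal/mol, by 0.5 kcal/mol. Over 510 counted pairs, made of 385 reactions of this class, a single barrier moves by a median of 6.0 kcal/mol, the gap of a pair by a median of 0.3 kcal/mol, signs left aside; eight of ten gaps stay within 0.7 kcal/mol; counted over the 267 pairs whose gap is called at B3LYP-D3(BJ)/def2-SVP: the same order at ωB97M-V/def2-TZVP in 231, the other order in 1, too close to call in 35; this pair is among those counted. As for a further pair of this class, carry the gap over from B3LYP-D3(BJ)/def2-SVP to ωB97M-V/def2-TZVP unchanged and allow 0.7 kcal/mol, which covers eight cases of ten; the barriers themselves move at least twice as far: 6.0 kcal/mol in the median against 0.3 kcal/mol; these numbers leave aside how near either level comes to the truth. The gap of this pair moves by 0.5 kcal/mol, which lies within the 0.7 kcal/mol that covers eight cases of ten; the allyl member has the lower barrier at B3LYP-D3(BJ)/def2-SVP; at ωB97M-V/def2-TZVP the two are too close to call.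

How often such an estimate holds was counted on some computed cases of the class; for further cases it may hold less often.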